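`C[N:1]1[C:8](=[O:6])[C:3](=O)[C:4](Cl)=[C:2]1c1ccncc1>>C/[N:1]=[C:2](\c1ccncc1)[C:4](Cl)=[C:3]=O.[C-:8]#[O+:6]`

`C[N:1]1[C:8](=[O:6])[C:3](=O)[C:4](Cl)=[C:2]1c1c(F)c(F)c(F)c(F)c1F>>C/[N:1]=[C:2](\c1c(F)c(F)c(F)c(F)c1F)[C:4](Cl)=[C:3]=O.[C-:8]#[O+:6]`

Taken from left to right as drawn, the one reaction is a loss of carbon monoxide from a pyrrole-2,3-dione to an imidoylketene and so is the other.

The single change between the two structures is the group on C2: a 4-pyridyl ring in the 4-pyridyl member, a pentafluorophenyl ring in the pentafluorophenyl member. On the left-hand side of each reaction stands one molecule, a five-membered ring of N1, C8, C3, C4 and C2. N1 bears a methyl group, C8 carries O6 as a carbonyl oxygen, C3 carries another carbonyl oxygen, C4 bears chlorine, and C4-C2 is the double bond of the ring. On the right-hand side stand two molecules: an open chain that runs from the methyl group on N1 through C2 and C4 to C3 and its oxygen, and carbon monoxide, made of C8 and O6. In both members, N1-C8 and C8-C3 break, and the ring is gone. No new pair of atoms is joined. N1-C2, a single bond on the left-hand side, is a double bond on the right-hand side. C3-C4 is also a double bond there, and C3 carries two double bonds. C4-C2 drops to a single bond. C8-O6, a double bond in the ring, is the triple bond of carbon monoxide. On each side the changed group sits directly on C2, an atom whose bonds change, and C2 is next to N1, one end of the broken N1-C8 bond.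

Structures are not part of the comparison: reactants and products are those of B3LYP-D3(BJ)/def2-SVP, and so are the harmonic frequencies; neither the level nor the medium changes: each number is a reaction energy at B3LYP-D3(BJ)/def2-SVP in the gas phase; for both members the reaction energy is taken between the separate, relaxed molecules of the two sides, right-hand side less left-hand side; lower means more negative or less positive, and a lower member is named only where the two differ by more than 1.0 kcal/mol; in the free energies the temperature is 298.15 K and each molecule is an ideal gas at 1 atm; both reactions split one molecule into two; the entropy gained with the new free motion enters only the free energy, with a minus sign.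

In electronic energy, 45.8 kcal/mol is computed as the reaction energy of the 4-pyridyl member, 43.8 kcal/mol as that of the pentafluorophenyl member, so that the pentafluorophenyl member lies 2.0 kcal/mol lower.

The 4-pyridyl member has a reaction energy of 29.0 kcal/mol in free energy, the pentafluorophenyl member one of 27.1 kcal/mol; the two differ by 1.9 kcal/mol, with the pentafluorophenyl member the lower.

Run the pentafluorophenyl member's reaction forwards and the 4-pyridyl member's backwards, on paper: the energy of that exchange is the pentafluorophenyl member's reaction energy less the 4-pyridyl member's.

As the kind of energy changes, the 4-pyridyl member's reaction energy shifts by -16.8 kcal/mol, the pentafluorophenyl member's by -16.7 kcal/mol; the difference was -2.0 kcal/mol and becomes -1.9 kcal/mol: a change of 0.1 kcal/mol.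

The count for this class covers 202 pairs built from 139 reactions: this change of the kind of energy shifts a reaction energy by 16.5 kcal/mol and the difference within a pair by 0.4 kcal/mol, median sizes; in eight pairs out of ten the difference changes by at most 0.8 kcal/mol; a lower member is named in electronic energy in 150 pairs; in free energy that member stays lower in 144, gives way in none, and the call is too close in 6; this pair was itself counted.

On a further pair from this class, no correction is applied: the difference in electronic energy is taken over in free energy, and eight times out of ten that misses by 0.8 kcal/mol or less; the lower member stays the lower in 144 of 150 pairs that can be ranked; the 0.4 kcal/mol of a difference compares with 16.5 kcal/mol for a reaction energy on its own: at least double; what is measured is the change of the kind of energy, not the error of the harmonic treatment.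

Carried over unchanged, this pair's difference would be off by 0.1 kcal/mol, within the 0.8 kcal/mol allowed; the pentafluorophenyl member stays the lower member, in electronic energy and in free energy.

How often such an estimate holds was counted on some computed cases of the class; for further cases it may hold less often.

On the same geometries the more reliable ωB97M-V/def2-TZVP gives electronic reaction energies of +35.4 kcal/mol for the 4-pyridyl member and +33.5 kcal/mol for the pentafluorophenyl member.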